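Notes on one small ring that can come apart in two ways. Common ground: both paths start from the same lactone, `O=[C:8]1[CH2:2][C@:5](c2ccc(Br)cc2)(C(F)(F)F)[O:3]1`. The ring has four atoms: the carbonyl carbon C8, the methylene carbon C2, then C5, which carries the bromophenyl ring and the trifluoromethyl group, then O3, which closes back onto C8. Each path breaks two bonds of this ring, and each leaves two molecules behind. In the products of both paths C5 has a double bond, to O3 on one path and to C2 on the other. C8 has one to C2 on the first of these and to O3 on the second.

The paths differ in which opposite pair of ring bonds goes. Loss of a ketene: `O=[C:8]1[CH2:2][C@:5](c2ccc(Br)cc2)(C(F)(F)F)[O:3]1>>O=[C:8]=[CH2:2].FC(F)(F)[C:5](c1ccc(Br)cc1)=[O:3]`. Here C2-C5 breaks and O3-C8 breaks, while C2-C8 rises to a double bond and C5-O3 rises to a double bond. That leaves the ketene `C=C=O` and the ketone `O=C(c1ccc(Br)cc1)C(F)(F)F`. Loss of carbon dioxide: `O=[C:8]1[CH2:2][C@:5](c2ccc(Br)cc2)(C(F)(F)F)[O:3]1>>O=[C:8]=[O:3].FC(F)(F)[C:5](c1ccc(Br)cc1)=[CH2:2]`. Here C2-C8 breaks and C5-O3 breaks, while C2-C5 rises to a double bond and O3-C8 rises to a double bond. That leaves `O=C=O` and the alkene `C=C(c1ccc(Br)cc1)C(F)(F)F`. The bonds that break on one path are the ones that rise to a double bond on the other.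

A convention to keep in mind: by bond order is meant the Wiberg bond order in the IAO basis, by charge the IAO charge, at B3LYP-D3(BJ)/def2-SVP. Open questions: how far has each breaking bond come at each transition state, how high is each barrier, and where does the charge sit?

Start with the loss of a ketene path and its two breaking bonds, C2-C5 and O3-C8. C2-C5 stands at 66% of its change in bond order at the transition state of the loss of a ketene path, and O3-C8 stands at 58% of its change in bond order. Now the same question for the two breaking bonds of the loss of carbon dioxide path, C2-C8 and C5-O3. C2-C8 stands at 39% of its change in bond order at the transition state of the loss of carbon dioxide path, and C5-O3 stands at 80% of its change in bond order.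

Now the energies. Energies are given in electronic energy at ωB97M-V/def2-TZVP//B3LYP-D3(BJ)/def2-SVP in the gas phase, unless something else is named, and a barrier is counted from the reactant at its lowest located minimum. Set side by side, from the loss of carbon dioxide path to the loss of a ketene path the barrier in electronic energy above the reactant at its lowest located minimum at ωB97M-V/def2-TZVP//B3LYP-D3(BJ)/def2-SVP in the gas phase goes up by 13.4 kcal/mol, from 45.4 kcal/mol to 58.8 kcal/mol. The loss of carbon dioxide path is favoured over the loss of a ketene path, of the paths computed. A second pair of barriers comes from the method used for the geometries: the barrier in electronic energy above the reactant at its lowest located minimum at B3LYP-D3(BJ)/def2-SVP in the gas phase on the loss of a ketene path, 52.6 kcal/mol, is higher than that on the loss of carbon dioxide path, 38.0 kcal/mol. And what about the two product sides? The reaction energy in electronic energy between the separate, relaxed molecules of the two sides at ωB97M-V/def2-TZVP//B3LYP-D3(BJ)/def2-SVP in the gas phase on the loss of carbon dioxide path, -9.2 kcal/mol, is lower than that on the loss of a ketene path, 31.8 kcal/mol.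

Back to the transition states, one question at a time. Where does each sit along its path? The transition state of the loss of a ketene path is late, while the transition state of the loss of carbon dioxide path is central. Within the loss of carbon dioxide path, which of the two breaking bonds has come further? At the transition state of the loss of carbon dioxide path, C5-O3 is further along than C2-C8.

Then the charges on the four ring atoms, starting with the methylene carbon and the ring oxygen: the charge on C2 at the transition state of the loss of carbon dioxide path, -0.37 e, is more positive than that at the transition state of the loss of a ketene path, -0.44 e, and the charge on O3 at the transition state of the loss of carbon dioxide path, -0.52 e, is more negative than that at the transition state of the loss of a ketene path, -0.43 e. At the carbonyl carbon, the charge on C8 at the transition state of the loss of carbon dioxide path, 0.58 e, is more positive than that at the transition state of the loss of a ketene path, 0.48 e. That leaves the carbon with the bromophenyl ring and the trifluoromethyl group: the charge on C5 at the transition state of the loss of a ketene path, 0.29 e, is more positive than that at the transition state of the loss of carbon dioxide path, 0.16 e.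

Does the charge on C5 at the transition state go along with the barrier?

In this pair the lower barrier in electronic energy above the reactant at its lowest located minimum at ωB97M-V/def2-TZVP//B3LYP-D3(BJ)/def2-SVP in the gas phase goes with the less positive charge on C5 at the transition state.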